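`C[N+:9](C)([O-:3])[CH2:5][C:8]#[C:4]Cc1ccccc1`

I start from the two bonds that have to change: C4-O3 has to form and C5-N9 has to break. Here is the step as drawn: `C[N+:9](C)([O-:3])[CH2:5][C:8]#[C:4]Cc1ccccc1>>C[N:9](C)[O:3][C:4](Cc1ccccc1)=[C:8]=[CH2:5]`.

I read the left side. N9 carries two methyl groups, O3 and the methylene carbon C5, and it bears the positive formal charge. O3 bears the negative one. C5 is joined to C8, C8 and C4 share a triple bond, and C4 carries the benzyl group. Now the right side. O3 is bonded to C4 and to N9, and neither atom bears a formal charge. The three carbons C4, C8 and C5 now form an allene. C8-C5 rises to a double bond. C4-C8 is a triple bond on the left and a double bond on the right.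

As drawn, from left to right, this step is a [2,3] shift of propargylamine N-oxides to O-allenyl hydroxylamines.

I settle on that reading and turn to the energies. The saddle point and the minima on both sides were optimised at B3LYP-D3(BJ)/def2-SVP, in gas phase. I take B3LYP-D3(BJ)/6-31G(d) and M06-2X/6-31G(d) as single points on those structures. What does each of these two levels do to the barrier? How high is the barrier at each level? I fix the terms now: here the level is B3LYP-D3(BJ)/def2-SVP in the gas phase, energies are told in electronic energy and a barrier is measured from the reactant at its lowest located minimum, save where something else is named.

I take the level with the same functional name as the geometry's own level. Going from B3LYP-D3(BJ)/def2-SVP to B3LYP-D3(BJ)/6-31G(d)//B3LYP-D3(BJ)/def2-SVP, in electronic energy in the gas phase, moves the barrier, counted from the reactant at its lowest located minimum, by 0.3 kcal/mol: the two values count as about the same.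

Next I take the remaining level, on the same structures. Going from B3LYP-D3(BJ)/def2-SVP to M06-2X/6-31G(d)//B3LYP-D3(BJ)/def2-SVP, in electronic energy in the gas phase, raises the barrier, counted from the reactant at its lowest located minimum, by 8.9 kcal/mol.

I have both shifts, and I write down the barriers themselves. Level after level on the same structures (the saddle point and the minima on both sides, from B3LYP-D3(BJ)/def2-SVP), the barrier in electronic energy above the reactant at its lowest located minimum in the gas phase reads 12.6 kcal/mol at B3LYP-D3(BJ)/def2-SVP, 12.9 kcal/mol at B3LYP-D3(BJ)/6-31G(d) and 21.5 kcal/mol at M06-2X/6-31G(d).

The two ends of the step remain. What energy separates the reactant from the product at each level? I begin with a reaction energy of -19.7 kcal/mol at B3LYP-D3(BJ)/def2-SVP in the gas phase, in electronic energy, between the reactant and the product, each at its lowest located minimum. Next comes a reaction energy of -18.9 kcal/mol at B3LYP-D3(BJ)/6-31G(d)//B3LYP-D3(BJ)/def2-SVP in the gas phase, in electronic energy, between the reactant and the product, each at its lowest located minimum. Last comes a reaction energy of -16.4 kcal/mol at M06-2X/6-31G(d)//B3LYP-D3(BJ)/def2-SVP in the gas phase, in electronic energy, between the reactant and the product, each at its lowest located minimum.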